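Notes to self on the ylide plus butynol ring closure. The forecaster could see the two drawn structures, the list of bonds that change, and the level and medium that were asked for. It could see no energy, no distance and no bond order. The reaction as drawn is `C/[N+:5]([CH2-:4])=[CH:8]\C#N.C[C:3]#[C:1]CO>>C[N:5]1[CH2:4][C:3](C)=[C:1](CO)[C@@H:8]1C#N`. Partner A is `[CH2-:4]/[N+:5](C)=[CH:8]/C#N`, which bears C4, N5 and C8, and partner B is `C[C:3]#[C:1]CO`, which bears C1 and C3. Reading the drawing: C4 is the methylene end that carries the formal negative charge, N5 carries a methyl group and the formal positive charge, and C8 carries the cyano group. On the alkyne, C3 carries a methyl group and C1 the hydroxymethyl group. C8-C1 forms and C4-C3 forms, so a five-membered ring closes in the product `CC1=C(CO)[C@H](C#N)N(C)C1`.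

Now the reasoning from the structures alone. The forecaster reasoned that the methylene end C4 would be the more nucleophilic end of the dipole. It reasoned that the cyano group on C8 would spread the charge out and make that end the less nucleophilic one. The forecaster thought the methyl group on C3 would push density toward C1, so that C3 should be the somewhat more electrophilic alkyne carbon. From this pairing it expected C4-C3 to be the shorter of the two new contacts at the saddle point and C8-C1 the longer one. On the barrier, the forecaster argued that the alkyne has no group to activate it and that the cyano group should stabilise the ylide. On the look of the saddle point, the forecaster judged that the strong release of energy should put it before the midpoint, but it concluded that with both bonds partly made the label should be central.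

On to the computed geometry, one contact at a time. The optimised saddle point has a C8-C1 distance of 2.50 Å at the transition state. The forecast of 2.42 Å for C8-C1 came out 0.08 Å too short, which counts as a hit. The other contact comes out as a C4-C3 distance of 2.35 Å. For this second length, the forecast of 2.20 Å for C4-C3 came out 0.15 Å too short, which counts as a hit. The saddle point is characterised by a single imaginary frequency of 313i cm-1.

Energy is the next question, and the convention needs stating once: energies are given in electronic energy at ωB97M-V/def2-TZVP//B3LYP-D3(BJ)/def2-SVP in the gas phase, unless something else is named, and a barrier is counted from the separated molecules. The calculation finds a barrier of 3.2 kcal/mol in electronic energy above the separated molecules at ωB97M-V/def2-TZVP//B3LYP-D3(BJ)/def2-SVP in the gas phase. On that height, the blind forecast of 17.0 kcal/mol for the barrier in electronic energy above the separated molecules at ωB97M-V/def2-TZVP//B3LYP-D3(BJ)/def2-SVP in the gas phase came out 13.8 kcal/mol too high. The ring closure as a whole has a reaction energy in electronic energy between the separate, relaxed molecules of the two sides at ωB97M-V/def2-TZVP//B3LYP-D3(BJ)/def2-SVP in the gas phase that comes to -78.1 kcal/mol.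

What remains is how far the bonds have come. A note on definitions: the bond orders are of Wiberg's kind, in the IAO basis and the charges are IAO charges, at B3LYP-D3(BJ)/def2-SVP. Bond by bond, C8-C1 has made 20% of its change in bond order at the transition state, and C4-C3 has made 25% of its change in bond order. On average the two forming bonds stand at 22% of their change in bond order. As for where the saddle point sits, the blind forecast that the transition state would be central does not hold: this is an early transition state.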